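`C=[C:2]([N:4]=[C:6](C)[CH3:1])[C:5](=O)O`

Two bonds have to break here, C1-H1 and C5-C2, and one new bond, C5-H1, forms. The starting material is `C=C(N=C(C)C)C(=O)O`, with labels `C=[C:2]([N:4]=[C:6](C)[CH3:1])[C:5](=O)O`. C2 carries the carboxylic acid carbon C5 and the nitrogen N4. N4 is doubly bonded to C6, and C6 bears two methyl groups, one of which is C1 with the hydrogen H1.

H1 leaves the methyl carbon C1 and ends up on the acid carbon C5, while C5 comes away from C2. That sets free `O=[CH:5]O` and leaves `C=[C:2]=[N:4][C:6](=[CH2:1])C`. Along the chain in between the double bonds are redrawn. C1-C6 rises to a double bond. C6-N4 drops to a single bond. C2-N4 rises to a double bond. At the saddle point the reacting atoms C1, H1, C5, C2, N4 and C6 form a ring of six atoms.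

The saddle point and the minima on both sides of it were optimised at B3LYP-D3(BJ)/def2-SVP in the gas phase. The two other levels are single points on those structures. How high is the barrier for handing a hydrogen from carbon to carbon while a carbon-carbon bond is cut? What does each of the three levels say about it, and how many kcal/mol lie between their answers?

A word on bookkeeping comes before any energy: barriers are counted from the minimum at the reactant end of the path; unless something else is named they are given in electronic energy, in the gas phase, at B3LYP-D3(BJ)/def2-SVP.

For the step as described, the barrier in electronic energy above the minimum at the reactant end of the path in the gas phase, always with the saddle point and the minima on both sides as optimised at B3LYP-D3(BJ)/def2-SVP, comes to 71.5 kcal/mol at B3LYP-D3(BJ)/def2-SVP, 75.5 kcal/mol at M06-2X/def2-TZVP and 76.9 kcal/mol at ωB97M-V/def2-TZVP.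

Next come the energies of the products against the starting material. At the geometry's own level the calculation gives a 28.6 kcal/mol reaction energy in electronic energy between the minima at the two ends of the path at B3LYP-D3(BJ)/def2-SVP in the gas phase. The second level has a 28.6 kcal/mol reaction energy in electronic energy between the minima at the two ends of the path at M06-2X/def2-TZVP//B3LYP-D3(BJ)/def2-SVP in the gas phase. The third level yields a 29.9 kcal/mol reaction energy in electronic energy between the minima at the two ends of the path at ωB97M-V/def2-TZVP//B3LYP-D3(BJ)/def2-SVP in the gas phase.

Now the shifts of the barrier against the geometry's own level, in the same order. In electronic energy in the gas phase, the change from B3LYP-D3(BJ)/def2-SVP to M06-2X/def2-TZVP//B3LYP-D3(BJ)/def2-SVP raises the barrier, counted from the minimum at the reactant end of the path, by 4.0 kcal/mol. In electronic energy in the gas phase, the change from B3LYP-D3(BJ)/def2-SVP to ωB97M-V/def2-TZVP//B3LYP-D3(BJ)/def2-SVP raises the barrier, counted from the minimum at the reactant end of the path, by 5.4 kcal/mol.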